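How close can somebody come to this step with nothing but the structures in front of them?

Let us start with what the forecaster could see: the two structures, the bonds that change, the level of theory, the medium and the question asked. It could see no number of the calculation, neither an energy nor a length. The reaction as drawn is `C/[CH:1]=[C:9](/C)N.[H]/N=[CH:6]\[O:8]C>>[H]/N=[CH:6]\[C:9](C)(N)[CH:1](C)[O:8]C`. Partner A is `[H]/N=[CH:6]\[O:8]C`, which bears C6 and O8, and partner B is `C/[CH:1]=[C:9](/C)N`, which bears C1 and C9. Now read the labels across the arrow. C6 parts from O8 and bonds to C9, and O8 ends up on C1. So two bonds form, C6-C9 and O8-C1, the bond C6-O8 breaks, and C9-C1 drops to a single bond. The nitrogen on C6 keeps its double bond to that carbon. At the transition state the reacting atoms C6, C9, C1 and O8 form a ring of four atoms.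

From there the forecaster reasoned that a four-centre event of this kind should be electronically awkward. It thought that the nitrogen on C6 and the amino group on C9 might lend some help as O8 travels. Even so, the four-membered array, the strong carbon-oxygen bond to be broken and the disturbed conjugation of the amino group should all add to the barrier. The forecaster pictured a transition state balanced between bond breaking and bond making. It expected C6-O8 to be stretched past its normal length and still unsevered. The forecaster expected O8-C1 to be somewhat longer than that breaking bond. The forecaster concluded that the transition state would be central.

Now the calculation. Along the path the bonds change in one stage, and the saddle point carries a single imaginary frequency of 674i cm-1. Begin with the bond that goes: the optimised structures have C6-O8 at 1.35 Å at the reactant end of the path and C6-O8 at 1.63 Å at the transition state. The forecast of 1.95 Å for C6-O8 is 0.32 Å longer than the calculated value. On the side of the new carbon-oxygen bond, the computed path has O8-C1 at 1.97 Å and O8-C1 at 1.42 Å at the product end of the path. For this bond, the blind forecast of 2.05 Å for O8-C1 at the transition state is 0.08 Å longer than the calculated value and counts as a hit. The remaining new bond appears as C6-C9 at 1.82 Å and C6-C9 at 1.53 Å at the product end of the path.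

To follow how far each bond has come, note that the bond orders are of Wiberg's kind, in the IAO basis and the charges are IAO charges, at B3LYP-D3(BJ)/def2-SVP. In the saddle-point structure, the bond order of C6-C9 at the transition state, 0.58, is larger than that of O8-C1, 0.34. Beside these stand C6-O8 with a bond order of 0.62 at the transition state and C9-C1 with a bond order of 1.20. C6-C9 has covered 61% of the way to its product bond order; O8-C1 has covered 36% of the way to its product bond order; C6-O8 has covered 43% of the way to its product bond order. Across the whole set, on average the three forming and breaking bonds stand at 47% of their change in bond order. As to where the saddle point stands on the path, the blind forecast that the transition state would be central holds: the transition state is central. Between the two molecules, partner B has given up 0.29 e of charge at the transition state.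

For the energies, barriers are counted from the complex of the two partners; unless something else is named they are given in electronic energy, in the gas phase, at M06-2X/def2-TZVP//B3LYP-D3(BJ)/def2-SVP. The step as a whole comes with a -1.0 kcal/mol reaction energy in electronic energy between the minima at the two ends of the path at M06-2X/def2-TZVP//B3LYP-D3(BJ)/def2-SVP in the gas phase. Reaching the saddle point takes work on both partners: the 45.4 kcal/mol of electronic energy to distort partner A, the 19.2 kcal/mol of electronic energy to distort partner B and the electronic interaction energy of -2.8 kcal/mol between them add up to the barrier of 61.8 kcal/mol in electronic energy above the separated molecules at B3LYP-D3(BJ)/def2-SVP in the gas phase. The calculation gives a 74.0 kcal/mol barrier in electronic energy above the complex of the two partners at M06-2X/def2-TZVP//B3LYP-D3(BJ)/def2-SVP in the gas phase. The blind forecast of 41.0 kcal/mol for the barrier in electronic energy above the complex of the two partners at M06-2X/def2-TZVP//B3LYP-D3(BJ)/def2-SVP in the gas phase lies 33.0 kcal/mol under the calculated value.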